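`COc1cccc(/[CH:7]=[CH:3]/[CH2:9][S:4][C:8]#[N:6])c1`

A: C7 carries an aryl ring with a methoxy group meta to it and a double bond to C3; C3 is joined to the methylene C9, which holds S4, and S4 bears the cyano group, C8 with N6: `COc1cccc(/[CH:7]=[CH:3]/[CH2:9][S:4][C:8]#[N:6])c1>>COc1cccc([C@@H:7]([CH:3]=[CH2:9])[N:6]=[C:8]=[S:4])c1`.

B: Which bonds must change?

A: N6-C7 forms and S4-C9 breaks. C3-C7 drops to a single bond, and C9-C3 rises to a double bond. C8-S4 gains double-bond character, and C8-N6 drops from a triple to a double bond. The reacting atoms C7, C3, C9, S4, C8 and N6 form a ring of six atoms at the transition state.

A: As drawn, from left to right, this step is a [3,3]-sigmatropic rearrangement of an allylic cyanate or thiocyanate to an isocyanate or isothiocyanate.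

B: What would one expect for the climb from the structures alone?

A: The forecaster reasoned that positive charge should build at C7 in the transition state. It expected the aryl group there to stabilise that charge and trim the barrier somewhat.

B: And for the energy of the whole step?

A: The forecaster reasoned that the nitrogen-carbon bond formed should be stronger than the sulfur-carbon bond broken. It expected the isothiocyanate to be the more stable isomer of the group. The forecaster argued that the conjugation of the ring with the double bond would be lost in the product. It concluded that the net reaction should remain downhill.

B: And the calculation?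

A: For all that comes, unless something else is named, barriers are counted from the reactant at its lowest located minimum and given in electronic energy, in the gas phase, at ωB97M-V/def2-TZVP//B3LYP-D3(BJ)/def2-SVP. The climb comes out as a barrier of 26.1 kcal/mol above the reactant at its lowest located minimum, in electronic energy at ωB97M-V/def2-TZVP//B3LYP-D3(BJ)/def2-SVP in the gas phase.

A: The blind forecast of 24.0 kcal/mol for the barrier in electronic energy above the reactant at its lowest located minimum at ωB97M-V/def2-TZVP//B3LYP-D3(BJ)/def2-SVP in the gas phase was 2.1 kcal/mol too low.

B: Is there a second starting point?

A: The end of the path itself offers one, with a barrier of 26.1 kcal/mol above the minimum at the reactant end of the path, in electronic energy at ωB97M-V/def2-TZVP//B3LYP-D3(BJ)/def2-SVP in the gas phase.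

B: And other levels on the same geometries?

A: One set of structures, the saddle point and the minima on both sides as optimised at B3LYP-D3(BJ)/def2-SVP, gives a barrier in electronic energy above the reactant at its lowest located minimum in the gas phase of 17.6 kcal/mol at B3LYP-D3(BJ)/def2-SVP, 24.6 kcal/mol at M06-2X/6-311+G(d,p), 24.9 kcal/mol at M06-2X/6-31G(d), 25.0 kcal/mol at ωB97X-D/def2-SVP and 26.1 kcal/mol at ωB97M-V/def2-TZVP.

B: How does each compare with the level of the geometry?

A: From B3LYP-D3(BJ)/def2-SVP to M06-2X/6-311+G(d,p)//B3LYP-D3(BJ)/def2-SVP the barrier, counted from the reactant at its lowest located minimum, rises by 7.0 kcal/mol; both barriers are in electronic energy in the gas phase. With the other basis on that functional, from B3LYP-D3(BJ)/def2-SVP to M06-2X/6-31G(d)//B3LYP-D3(BJ)/def2-SVP the barrier, counted from the reactant at its lowest located minimum, rises by 7.3 kcal/mol; both barriers are in electronic energy in the gas phase. Last, from B3LYP-D3(BJ)/def2-SVP to ωB97X-D/def2-SVP//B3LYP-D3(BJ)/def2-SVP the barrier, counted from the reactant at its lowest located minimum, rises by 7.4 kcal/mol; both barriers are in electronic energy in the gas phase.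

B: Where does the step lead?

A: The isothiocyanate stands at a reaction energy that comes to -1.1 kcal/mol between the reactant and the product, each at its lowest located minimum, in electronic energy at ωB97M-V/def2-TZVP//B3LYP-D3(BJ)/def2-SVP in the gas phase.

A: The blind forecast of -6.0 kcal/mol for the reaction energy in electronic energy between the reactant and the product, each at its lowest located minimum at ωB97M-V/def2-TZVP//B3LYP-D3(BJ)/def2-SVP in the gas phase was 4.9 kcal/mol too low.

B: And counted along the path?

A: The path has a reaction energy that comes to -0.7 kcal/mol between the minima at the two ends of the path, in electronic energy at ωB97M-V/def2-TZVP//B3LYP-D3(BJ)/def2-SVP in the gas phase. The geometry's own level gives a reaction energy that comes to -6.3 kcal/mol between the minima at the two ends of the path, in electronic energy at B3LYP-D3(BJ)/def2-SVP in the gas phase.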